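`FC(F)(F)[C:7]#[N+:8][O-:5].C[C:6]1=[CH:2]CCCC1=O>>C[C@@:6]12C(=O)CCC[C@@H:2]1[C:7](C(F)(F)F)=[N:8][O:5]2`

`FC(F)(F)[C:7]#[N+:8][O-:5].O=C1CCC[CH:2]=[C:6]1Cl>>O=C1CCC[C@@H:2]2[C:7](C(F)(F)F)=[N:8][O:5][C@:6]12Cl`

Taken from left to right as drawn, the one reaction is a 1,3-dipolar cycloaddition of a nitrile oxide to an alkene and so is the other.

The one change: the methyl member has a methyl group on C6 where the chloro member has a chlorine atom. Left-hand side, in each member: two separate molecules. One is the nitrile oxide, the same in both, a chain of C7, N8 and O5 with a trifluoromethyl group on C7, a triple bond C7-N8, a positive formal charge on N8 and a negative one on O5. The other is a cyclohexenone ring with the double bond C2-C6, and C6 is attached directly to the ketone carbonyl carbon.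

Right-hand side: one bicyclic molecule. It has two new bonds that the left-hand side lacks, C7-C2 and O5-C6, and they close a five-membered ring of C2, C7, N8, O5 and C6, fused to the six-membered ring along C2-C6. C7-N8 is a double bond here, and C2-C6 drops to a single bond. The formal charges on N8 and O5 are gone. No atom leaves: each right-hand side holds every atom of its left-hand side. C2 and C6 are drawn as stereocentres.

The varied group sits on C6 on both sides, directly on an atom whose bonds change. On the left, C6 is an alkene carbon bearing that group, C2 and the carbonyl carbon. On the right, it has O5 as a fourth partner, at the junction of the two rings.

The four reaction energies are electronic energies, computed for the gas phase; a difference of 1.0 kcal/mol or less is too close to call; above that, the lower reaction energy is the more negative or less positive one; both reaction energies are defined alike: the difference between the separate, relaxed molecules of the two sides, with the left-hand side subtracted; the structures of reactants and products were optimised once, at B3LYP-D3(BJ)/def2-SVP, and both levels use them.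

At B3LYP/def2-SVP, -35.4 kcal/mol is computed as the reaction energy of the methyl member, -34.3 kcal/mol as that of the chloro member; the two differ by 1.1 kcal/mol, with the methyl member the lower.

The methyl member's reaction energy at B3LYP-D3(BJ)/def2-SVP amounts to -44.1 kcal/mol, the chloro member's to -42.3 kcal/mol; the methyl member's reaction energy is the lower of the two, by 1.8 kcal/mol.

On paper, the chloro member's reaction forwards and the methyl member's backwards add up to an exchange, whose energy is the chloro member's reaction energy less the methyl member's.

As the level changes, the methyl member's reaction energy shifts by -8.7 kcal/mol, the chloro member's by -8.0 kcal/mol; with its sign, the difference is +1.1 kcal/mol before and +1.8 kcal/mol after the change, 0.7 kcal/mol apart.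

The count for this class covers 865 pairs built from 961 reactions: a pair's difference changes by a median of 0.6 kcal/mol, against 7.4 kcal/mol for a reaction energy alone, both as sizes; in eight pairs out of ten the change is 1.3 kcal/mol or less; ranking is possible at B3LYP/def2-SVP for 597 pairs: at B3LYP-D3(BJ)/def2-SVP the ranking comes out the same in 528, opposite in 8, too close to call in 61; this pair is part of that count.

Given a further pair from this class, the difference at B3LYP/def2-SVP serves as the estimate at B3LYP-D3(BJ)/def2-SVP, to within 1.3 kcal/mol eight times out of ten; the lower member stays the lower in 528 of 597 pairs that can be ranked; single reaction energies are shifted at least twice as much, 7.4 kcal/mol against 0.6 kcal/mol in the median; the counts compare one setting with the other and give no verdict on either level.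

This pair: a change of 0.7 kcal/mol in the difference, within the 1.3 kcal/mol that covers eight pairs in ten; the ranking is the same both times: the methyl member lies lower at B3LYP/def2-SVP and at B3LYP-D3(BJ)/def2-SVP.

How often such an estimate holds was counted on some computed cases of the class; for further cases it may hold less often.

B3LYP-D3(BJ)/def2-SVP puts the reaction energies too high: on the same geometries ωB97M-V/def2-TZVP gives -52.2 kcal/mol for the methyl member and -50.3 kcal/mol for the chloro member.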